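`O=c1[nH][n:3][cH:6][nH]1`

Two bonds carry this step: C6-H6 breaks and N3-H6 forms. The reactant `O=c1[nH][n:3][cH:6][nH]1` is a five-membered ring holding three nitrogen atoms, a carbonyl carbon and the carbon C6, which bears H6. N3, the ring nitrogen without a hydrogen of its own, is the direct neighbour of C6, so H6 passes between two atoms that are already bonded to one another. In the product `O=c1[nH][nH:3][c-:6][nH+]1` all three ring nitrogens carry a hydrogen, C6 carries none and is drawn with a formal negative charge, and the nitrogen on its other side is drawn with a formal positive charge. The atoms of the ring stay connected as they were, and the whole change reads `O=c1[nH][n:3][cH:6][nH]1>>O=c1[nH][nH:3][c-:6][nH+]1`.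

The saddle point and the minima on both sides of it were optimised at B3LYP-D3(BJ)/def2-SVP in the gas phase. Every other level discussed below is a single point on those structures. What this case can show is therefore limited to one question with several parts. How high is the barrier for moving H6 from C6 to N3 at the level of the geometry? What do the other levels give for the same saddle point? How does the energy of the product minimum stand against the reactant minimum at each of them?

A convention is needed before any energy is quoted: barriers are counted from the minimum at the reactant end of the path; unless something else is named they are given in electronic energy, in the gas phase, at B3LYP-D3(BJ)/def2-SVP.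

For the barrier itself, the barrier in electronic energy above the minimum at the reactant end of the path in the gas phase, always with the saddle point and the minima on both sides as optimised at B3LYP-D3(BJ)/def2-SVP, comes to 68.4 kcal/mol at B3LYP-D3(BJ)/def2-SVP, 68.4 kcal/mol at B3LYP/def2-SVP and 66.0 kcal/mol at ωB97M-V/def2-TZVP.

The reaction energies form a separate matter. At the level of the geometries the transfer of H6 has a reaction energy of 33.8 kcal/mol in electronic energy between the minima at the two ends of the path at B3LYP-D3(BJ)/def2-SVP in the gas phase. The single point lacking the dispersion term yields a reaction energy of 33.9 kcal/mol in electronic energy between the minima at the two ends of the path at B3LYP/def2-SVP//B3LYP-D3(BJ)/def2-SVP in the gas phase. The remaining level assigns the step a reaction energy of 31.7 kcal/mol in electronic energy between the minima at the two ends of the path at ωB97M-V/def2-TZVP//B3LYP-D3(BJ)/def2-SVP in the gas phase.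

The shifts of the barrier against the geometry's own level come next, in the same order of levels. As for the dispersion correction, at B3LYP-D3(BJ)/def2-SVP, in electronic energy, the D3(BJ) dispersion term moves the barrier, counted from the minimum at the reactant end of the path, by 0.0 kcal/mol, which counts as about the same. For the remaining level the computed result is that going from B3LYP-D3(BJ)/def2-SVP to ωB97M-V/def2-TZVP//B3LYP-D3(BJ)/def2-SVP, in electronic energy in the gas phase, lowers the barrier, counted from the minimum at the reactant end of the path, by 2.4 kcal/mol.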